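Take the bonds that have to be made and broken in `[CH:8]#[N+:3][CH2-:6].CO/[CH:9]=[CH:5]/[N+](=O)[O-]>>CO[C@@H:9]1[CH:8]=[N:3][CH2:6][C@H:5]1[N+](=O)[O-]`: C8-C9 and C6-C5 have to be made, and C9-C5 drops to a single bond. As drawn, from left to right, this step is a 1,3-dipolar cycloaddition of a nitrile ylide to an alkene.

What are the two molecules? The one on the left, `[CH:8]#[N+:3][CH2-:6]`, is a chain of three heavy atoms. C8 carries one hydrogen and a triple bond to N3, N3 bears the formal positive charge, and C6 is a methylene end with the formal negative charge. The one on the right, `CO/[CH:9]=[CH:5]/[N+](=O)[O-]`, is an alkene with its double bond between C9 and C5, and each of these two carbons carries one hydrogen. C9 bears a methoxy group, joined through its oxygen. C5 bears a nitro group, joined through its nitrogen.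

Which atoms meet? The two ends of the chain reach the two alkene carbons: C8 joins C9, the carbon with the methoxy group, and C6 joins C5, the carbon with the nitro group. Does any bond break outright? None does in the drawing, and the methoxy and nitro groups pass through unchanged.

What is new in `CO[C@@H:9]1[CH:8]=[N:3][CH2:6][C@H:5]1[N+](=O)[O-]`? It has a five-membered ring of C9, C8, N3, C6 and C5, with one nitrogen in it. The formal charges on N3 and C6 are gone, and C8 keeps its hydrogen and now has a double bond to N3. C9 and C5 are now stereocentres, each with one hydrogen and its own group.

Both barriers are electronic energies in the gas phase, counted from the complex of the two partners, on geometries from B3LYP-D3(BJ)/def2-SVP. The two molecules first bind to a complex that lies 6.7 kcal/mol below them at B3LYP-D3(BJ)/def2-SVP; from the separated molecules the saddle point stands at 1.5 kcal/mol: the barriers here count from the complex, where the climb starts. One caution: in a basis of this size each partner borrows the other's basis functions once the two are close, which lowers the complex and the transition state by a few kcal/mol against the separated molecules (basis-set superposition). Between B3LYP-D3(BJ)/def2-SVP and ωB97M-V/def2-TZVP this step's barrier moves by +1.0 kcal/mol: from 8.2 kcal/mol to 9.2 kcal/mol. Its class, 193 steps computed alike, has a median of +1.3 kcal/mol for that change, with eight of ten from +0.5 kcal/mol to +1.9 kcal/mol: this step lies inside that span. What to allow for on a next step of this class computed alike: 0.8 kcal/mol around the barrier at B3LYP-D3(BJ)/def2-SVP with the class's median added, as in eight of ten or more of these steps. For this step too the sum came within the allowance: 9.5 kcal/mol, 0.3 kcal/mol from its barrier at ωB97M-V/def2-TZVP; without the median added the miss is 1.0 kcal/mol; this step is itself among the 193 steps counted.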